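What do the structures themselves show, before any energy enters? The step as drawn is `F/[CH:8]=[CH:6]/[CH:9]=[CH2:4].C[C:2](C)=[CH:3]C(=O)C(F)(F)F>>C[C:2]1(C)[CH2:4][CH:9]=[CH:6][C@@H:8](F)[C@@H:3]1C(=O)C(F)(F)F`. On one side stands a chain of four carbons, C8, C6, C9 and C4, with a fluorine atom on C8 and a methylene end at C4. On the other side, C2 carries two methyl groups and C3 carries the trifluoroacetyl group. Which bonds must change? Two bonds form, C4-C2 and C8-C3. C9-C6 rises to a double bond, while C4-C9, C6-C8 and C2-C3 each drop to a single bond.

As drawn, from left to right, this step is a Diels-Alder reaction.

Where was the saddle point found? Its geometry and those of the minima on both sides were optimised at B3LYP-D3(BJ)/def2-SVP, and every other level here is a single point on those geometries. At the saddle point the reacting atoms form a ring of six atoms, exo with the trifluoroacetyl group as reference, and the carbonyl group on C3 is s-cis.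

Three questions stay open. How high is the barrier at the geometry's own level? What do the other levels give for this saddle point? How far does each number stand from the first?

Unless the sentence names something else, read every energy as electronic energy at B3LYP-D3(BJ)/def2-SVP in the gas phase and every barrier as measured from the separated molecules.

The calculation finds a barrier of 12.7 kcal/mol in electronic energy above the separated molecules at B3LYP-D3(BJ)/def2-SVP in the gas phase. A sceptic asks next what a second basis set brings, and on the same geometries there stands a barrier of 17.8 kcal/mol in electronic energy above the separated molecules at B3LYP-D3(BJ)/def2-TZVP//B3LYP-D3(BJ)/def2-SVP in the gas phase. Now the remaining three levels, one basis set after another. The series opens with a barrier of 14.4 kcal/mol in electronic energy above the separated molecules at M06-2X/6-31G(d)//B3LYP-D3(BJ)/def2-SVP in the gas phase. Next comes a barrier of 16.7 kcal/mol in electronic energy above the separated molecules at M06-2X/6-311+G(d,p)//B3LYP-D3(BJ)/def2-SVP in the gas phase. The series closes with a barrier of 18.8 kcal/mol in electronic energy above the separated molecules at M06-2X/def2-TZVP//B3LYP-D3(BJ)/def2-SVP in the gas phase.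

What has to be known about the other end of the path? The step comes out with a -39.0 kcal/mol reaction energy in electronic energy between the separate, relaxed molecules of the two sides at B3LYP-D3(BJ)/def2-SVP in the gas phase. The second entry is a -30.9 kcal/mol reaction energy in electronic energy between the separate, relaxed molecules of the two sides at B3LYP-D3(BJ)/def2-TZVP//B3LYP-D3(BJ)/def2-SVP in the gas phase. The remaining three levels start with a -47.0 kcal/mol reaction energy in electronic energy between the separate, relaxed molecules of the two sides at M06-2X/6-31G(d)//B3LYP-D3(BJ)/def2-SVP in the gas phase. Next comes a -43.3 kcal/mol reaction energy in electronic energy between the separate, relaxed molecules of the two sides at M06-2X/6-311+G(d,p)//B3LYP-D3(BJ)/def2-SVP in the gas phase. The series closes with a -40.1 kcal/mol reaction energy in electronic energy between the separate, relaxed molecules of the two sides at M06-2X/def2-TZVP//B3LYP-D3(BJ)/def2-SVP in the gas phase.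

How far, then, does each barrier stand from the one at the geometry's own level? Take the levels in the same order. From B3LYP-D3(BJ)/def2-SVP to B3LYP-D3(BJ)/def2-TZVP//B3LYP-D3(BJ)/def2-SVP the barrier, counted from the separated molecules, rises by 5.1 kcal/mol; both barriers are in electronic energy in the gas phase. For the next level, from B3LYP-D3(BJ)/def2-SVP to M06-2X/6-31G(d)//B3LYP-D3(BJ)/def2-SVP the barrier, counted from the separated molecules, rises by 1.7 kcal/mol; both barriers are in electronic energy in the gas phase. Then, from B3LYP-D3(BJ)/def2-SVP to M06-2X/6-311+G(d,p)//B3LYP-D3(BJ)/def2-SVP the barrier, counted from the separated molecules, rises by 4.0 kcal/mol; both barriers are in electronic energy in the gas phase. Finally, from B3LYP-D3(BJ)/def2-SVP to M06-2X/def2-TZVP//B3LYP-D3(BJ)/def2-SVP the barrier, counted from the separated molecules, rises by 6.1 kcal/mol; both barriers are in electronic energy in the gas phase.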